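The bonds to be made and broken in `C[CH2:8]OC(N)(N)[CH:3]=[O:9]>>C[CH:8]1OC(N)(N)[CH:3]1[OH:9]` are these: C8-C3 and O9-H8 form, and C8-H8 breaks. In the same step C3-O9 drops to a single bond. The steps of its class are taken from two public data sets and computed anew: those in which the same pattern of bonds between the same elements forms, breaks and changes in order.

What is the starting molecule? It is `CCOC(N)(N)C=O`, a single neutral molecule with no formal charge on any atom, and nothing else takes part in the step. An ethyl group is joined through an ether oxygen to a carbon that carries two amino groups and an aldehyde group.

What sits at the reacting atoms? C8 is the methylene carbon of the ethyl group: it bears the methyl group, the ether oxygen, H8 and a second hydrogen. C3 is the aldehyde carbon: it bears a hydrogen, the double bond to O9 and the link to the carbon with the two amino groups.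

How are C8 and C3 connected as drawn? The chain between them runs through the ether oxygen and the carbon with the amino groups. Neither of those two atoms changes a bond in this step.

Where does H8 go? It passes from C8 to O9, and the reacting atoms C8, H8, O9 and C3 form a ring of four atoms at the saddle point.

What is new in the product? `C[CH:8]1OC(N)(N)[CH:3]1[OH:9]` holds a ring of four atoms as drawn: three carbons and the ether oxygen. In it C8 bears the methyl group and one hydrogen, and C3 bears one hydrogen and a hydroxyl group made of O9 and the former H8.

Counted from the minimum at the reactant end of the path: electronic energies, gas phase, geometries from B3LYP-D3(BJ)/def2-SVP throughout. Between B3LYP/def2-SVP and B3LYP-D3(BJ)/def2-SVP this step's barrier moves by -0.1 kcal/mol: from 82.6 kcal/mol to 82.5 kcal/mol. Its class, 95 steps computed alike, has a median of -0.5 kcal/mol for that change, with eight of ten from -1.4 kcal/mol to 0.0 kcal/mol: this step lies inside that span. A small median move, -0.5 kcal/mol: what counts on a next step of this class computed alike is the allowance, 0.9 kcal/mol around the barrier at B3LYP/def2-SVP with the median added: it held in eight of ten or more of these steps. On this step itself 82.6 kcal/mol with the median added gives 82.1 kcal/mol, 0.4 kcal/mol from the 82.5 kcal/mol at B3LYP-D3(BJ)/def2-SVP: within that allowance; without the median added the miss is 0.1 kcal/mol; this step is one of the 95 steps counted.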